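`C[C:8]1=[C:2](C)[C@@H:4](c2cccnc2)[C:3]1=O`

I start with what sits where. C3 carries the carbonyl oxygen. C4, right next to it, carries one hydrogen and a pyridyl group. C8 and C2 each carry a methyl group, and a double bond joins those two carbons. C8 is also bonded to C3. The drawn ring has four members. Here is the whole step: `C[C:8]1=[C:2](C)[C@@H:4](c2cccnc2)[C:3]1=O>>C[C:8](/[C:2](C)=[CH:4]/c1cccnc1)=[C:3]=O`.

The step drawn here, read from left to right, is an electrocyclic ring opening of a cyclobutenone to a vinylketene.

Now I read the bonds one at a time. C3-C4 breaks. C3-C8 rises to a double bond. C2-C4 rises to a double bond. C8-C2 drops to a single bond. That is all the bond change I need.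

What would one forecast from the structures alone? The forecaster reasoned that the four-membered ring would weaken the C3-C4 bond. It reasoned that the barrier would come from that weakened bond set against the cost of twisting the ring. The pyridyl group on C4 should help by spreading the partial radical or anionic character on that carbon. The forecaster argued that opening the ring would be roughly balanced by the cost of the cumulated ketene. It expected conjugation of the new C2-C4 double bond with the pyridyl group and the ketene to tip the balance toward the open form. That should leave the step close to thermoneutral and marginally downhill.

Now I need numbers, so I fix the convention. Unless something else is named, an energy here is an electronic energy at ωB97M-V/def2-TZVP on geometries from B3LYP-D3(BJ)/def2-SVP in the gas phase, and a barrier is counted from the minimum at the reactant end of the path.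

I begin with the bare climb. The calculation finds a 27.2 kcal/mol barrier in electronic energy above the minimum at the reactant end of the path at ωB97M-V/def2-TZVP//B3LYP-D3(BJ)/def2-SVP in the gas phase. On the height of that climb: the blind forecast of 28.0 kcal/mol for the barrier in electronic energy above the minimum at the reactant end of the path at ωB97M-V/def2-TZVP//B3LYP-D3(BJ)/def2-SVP in the gas phase came out 0.8 kcal/mol too high, which counts as a hit.

I go through the other kinds of energy in turn. The zero-point correction leaves a 25.6 kcal/mol barrier in electronic energy with zero-point energy above the minimum at the reactant end of the path at ωB97M-V/def2-TZVP//B3LYP-D3(BJ)/def2-SVP in the gas phase. Enthalpy brings a 25.7 kcal/mol barrier in enthalpy above the minimum at the reactant end of the path at ωB97M-V/def2-TZVP//B3LYP-D3(BJ)/def2-SVP in the gas phase.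

The free energy of activation is the free-energy gap between the saddle point and the reactant minimum, the quantity that governs the rate of the step. The harmonic treatment yields a 25.8 kcal/mol barrier in free energy (harmonic, 1 atm) above the minimum at the reactant end of the path at ωB97M-V/def2-TZVP//B3LYP-D3(BJ)/def2-SVP in the gas phase. Seen as a shift, going from electronic energy to free energy (harmonic, 1 atm) at B3LYP-D3(BJ)/def2-SVP in the gas phase lowers the barrier, counted from the minimum at the reactant end of the path, by 1.4 kcal/mol. I handle the low modes separately next, and that leaves a 25.6 kcal/mol barrier in free energy (low modes after Grimme, 1 atm) above the minimum at the reactant end of the path at ωB97M-V/def2-TZVP//B3LYP-D3(BJ)/def2-SVP in the gas phase.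

The standard state is the last thing I change. The harmonic treatment now comes to a 25.8 kcal/mol barrier in free energy (harmonic, 1 M) above the minimum at the reactant end of the path at ωB97M-V/def2-TZVP//B3LYP-D3(BJ)/def2-SVP in the gas phase. The low-mode treatment comes to a 25.6 kcal/mol barrier in free energy (low modes after Grimme, 1 M) above the minimum at the reactant end of the path at ωB97M-V/def2-TZVP//B3LYP-D3(BJ)/def2-SVP in the gas phase.

That leaves the end of the path, the open chain `CC(=C=O)/C(C)=C/c1cccnc1`. I find a reaction energy in electronic energy between the minima at the two ends of the path at B3LYP-D3(BJ)/def2-SVP in the gas phase that comes to 4.3 kcal/mol. The calculation shows a reaction energy in electronic energy between the minima at the two ends of the path at ωB97M-V/def2-TZVP//B3LYP-D3(BJ)/def2-SVP in the gas phase that comes to 6.8 kcal/mol. The blind forecast of -2.0 kcal/mol for the reaction energy in electronic energy between the minima at the two ends of the path at ωB97M-V/def2-TZVP//B3LYP-D3(BJ)/def2-SVP in the gas phase came out 8.8 kcal/mol too low.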